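`CC[C:1]#[N+:8][CH2-:6].C[C:4](C)=[CH:7]C(F)F`

Let us start with what we can read off the board. C1 carries an ethyl group and is triple-bonded to N8, which bears the positive formal charge. N8 in turn holds C6, a methylene end with the negative formal charge. In the other molecule, C4 carries two methyl groups and is double-bonded to C7, which carries one hydrogen and the difluoromethyl group. We write the step out: `CC[C:1]#[N+:8][CH2-:6].C[C:4](C)=[CH:7]C(F)F>>CC[C:1]1=[N:8][CH2:6][C@H:7](C(F)F)[C:4]1(C)C`.

As drawn, from left to right, this step is a 1,3-dipolar cycloaddition of a nitrile ylide to an alkene.

Two bonds form, C1-C4 and C6-C7, while C1-N8 drops to a double bond and C4-C7 drops to a single bond. The product is a five-membered ring of C1, C4, C7, C6 and N8. We have the saddle point and the minima on both sides optimised at B3LYP-D3(BJ)/def2-SVP, and every other level is a single point on those geometries. How high is the barrier over this saddle point? How far does that number differ from one level to the next? The level is B3LYP-D3(BJ)/def2-SVP in the gas phase, the energies are given in electronic energy and a barrier is counted from the separated molecules, unless something else is named.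

We take the shifts before the barriers, and we begin with a change of both functional and basis set. With B3LYP-D3(BJ)/def2-SVP as the reference, B3LYP/6-31G(d)//B3LYP-D3(BJ)/def2-SVP gives a barrier, counted from the separated molecules, that is 7.6 kcal/mol higher, in electronic energy in the gas phase. A new functional and a new basis set come next. With B3LYP-D3(BJ)/def2-SVP as the reference, M06-2X/6-311+G(d,p)//B3LYP-D3(BJ)/def2-SVP gives a barrier, counted from the separated molecules, that is 2.0 kcal/mol higher, in electronic energy in the gas phase. Now the basis set stays and the functional changes. With B3LYP-D3(BJ)/def2-SVP as the reference, ωB97X-D/6-311+G(d,p)//B3LYP-D3(BJ)/def2-SVP gives a barrier, counted from the separated molecules, that is 3.5 kcal/mol higher, in electronic energy in the gas phase. Then the functional stays and the basis set changes. With B3LYP-D3(BJ)/def2-SVP as the reference, ωB97X-D/def2-TZVP//B3LYP-D3(BJ)/def2-SVP gives a barrier, counted from the separated molecules, that is 5.2 kcal/mol higher, in electronic energy in the gas phase. For the final entry we go back to the basis set of the geometry's own level and change the functional. With B3LYP-D3(BJ)/def2-SVP as the reference, PBE0-D3(BJ)/def2-SVP//B3LYP-D3(BJ)/def2-SVP moves the barrier, counted from the separated molecules, by no more than 0.5 kcal/mol, in electronic energy in the gas phase: the two values count as about the same.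

Now the barriers themselves, in the same order. The geometry's own level heads the column with a barrier of 2.0 kcal/mol at B3LYP-D3(BJ)/def2-SVP in the gas phase, in electronic energy, above the separated molecules. Under it we write a barrier of 9.6 kcal/mol at B3LYP/6-31G(d)//B3LYP-D3(BJ)/def2-SVP in the gas phase, in electronic energy, above the separated molecules. The next line carries a barrier of 4.0 kcal/mol at M06-2X/6-311+G(d,p)//B3LYP-D3(BJ)/def2-SVP in the gas phase, in electronic energy, above the separated molecules. Then we have a barrier of 5.5 kcal/mol at ωB97X-D/6-311+G(d,p)//B3LYP-D3(BJ)/def2-SVP in the gas phase, in electronic energy, above the separated molecules. The line after that holds a barrier of 7.2 kcal/mol at ωB97X-D/def2-TZVP//B3LYP-D3(BJ)/def2-SVP in the gas phase, in electronic energy, above the separated molecules. The final line carries two numbers, a barrier of 1.5 kcal/mol at PBE0-D3(BJ)/def2-SVP//B3LYP-D3(BJ)/def2-SVP in the gas phase, in electronic energy, above the separated molecules and a barrier of 8.7 kcal/mol at PBE0-D3(BJ)/def2-SVP//B3LYP-D3(BJ)/def2-SVP in the gas phase, in electronic energy, above the complex of the two partners. Keep basis-set superposition in mind: with a double-zeta basis, partners that sit close use each other's basis functions, so the complex and the saddle point both come out a few kcal/mol too low relative to the separated molecules.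

What separates the two ends of the step? We keep the same order for the reaction energies. The column opens with a reaction energy of -72.4 kcal/mol at B3LYP-D3(BJ)/def2-SVP in the gas phase, in electronic energy, between the separate, relaxed molecules of the two sides. We add a reaction energy of -65.4 kcal/mol at B3LYP/6-31G(d)//B3LYP-D3(BJ)/def2-SVP in the gas phase, in electronic energy, between the separate, relaxed molecules of the two sides. Beneath it goes a reaction energy of -77.8 kcal/mol at M06-2X/6-311+G(d,p)//B3LYP-D3(BJ)/def2-SVP in the gas phase, in electronic energy, between the separate, relaxed molecules of the two sides. Next stands a reaction energy of -78.5 kcal/mol at ωB97X-D/6-311+G(d,p)//B3LYP-D3(BJ)/def2-SVP in the gas phase, in electronic energy, between the separate, relaxed molecules of the two sides. Then we write a reaction energy of -75.9 kcal/mol at ωB97X-D/def2-TZVP//B3LYP-D3(BJ)/def2-SVP in the gas phase, in electronic energy, between the separate, relaxed molecules of the two sides. The column closes with a reaction energy of -82.2 kcal/mol at PBE0-D3(BJ)/def2-SVP//B3LYP-D3(BJ)/def2-SVP in the gas phase, in electronic energy, between the separate, relaxed molecules of the two sides.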